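`C[C:10]1=[C:9](c2ccc(C#N)cc2)[CH2:11][CH:5]=[CH:4][CH2:1]1`

Three bonds are at stake in this step: H11-H1 has to form, while H11-C11 and C1-H1 have to break, as drawn in `C[C:10]1=[C:9](c2ccc(C#N)cc2)[CH2:11][CH:5]=[CH:4][CH2:1]1>>C[c:10]1[c:9](-c2ccc(C#N)cc2)[cH:11][cH:5][cH:4][cH:1]1.[H][H]`. As drawn, from left to right, this step is a loss of dihydrogen from a cyclohexa-1,4-diene to an arene. The reactant is a six-membered carbon ring with two double bonds, C9-C10 and C4-C5, as drawn. C10 carries a methyl group and C9 a cyanophenyl group, and both groups stay attached on the way to the product. The two remaining ring carbons each hold a departing hydrogen: H11 sits on C11, which is bonded to C9 and C5, and H1 sits on C1, which is bonded to C10 and C4. The two hydrogens leave as one molecule of dihydrogen. In the same step, C11-C9, C11-C5, C10-C1 and C1-C4 gain double-bond character as the ring becomes the arene on the right.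

Three questions are open. How high does the saddle point lie above the diene? What energy separates the two sides of the equation? And how far do these two numbers differ from level to level?

The saddle point and the minima on both sides were optimised at B3LYP-D3(BJ)/def2-SVP in gas phase, and every other level named here is a single point on those geometries. What follows is electronic energy at B3LYP-D3(BJ)/def2-SVP in the gas phase wherever nothing else is named, with each barrier counted from the reactant at its lowest located minimum. From the optimised structures, the calculation arrives at a barrier of 45.6 kcal/mol in electronic energy above the reactant at its lowest located minimum at B3LYP-D3(BJ)/def2-SVP in the gas phase. The two sides of the equation are separated by a reaction energy in electronic energy between the separate, relaxed molecules of the two sides at B3LYP-D3(BJ)/def2-SVP in the gas phase that comes to -1.0 kcal/mol.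

The first single point is M06-2X/6-31G(d). What does it assign to the same saddle point? The answer is a barrier of 51.4 kcal/mol in electronic energy above the reactant at its lowest located minimum at M06-2X/6-31G(d)//B3LYP-D3(BJ)/def2-SVP in the gas phase. For the two sides, the single points yield a reaction energy in electronic energy between the separate, relaxed molecules of the two sides at M06-2X/6-31G(d)//B3LYP-D3(BJ)/def2-SVP in the gas phase that comes to 1.9 kcal/mol. In electronic energy in the gas phase, the change from B3LYP-D3(BJ)/def2-SVP to M06-2X/6-31G(d)//B3LYP-D3(BJ)/def2-SVP raises the barrier, counted from the reactant at its lowest located minimum, by 5.8 kcal/mol.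

The basis set is what changes in the next level, M06-2X/def2-TZVP. Here the saddle point carries a barrier of 50.3 kcal/mol in electronic energy above the reactant at its lowest located minimum at M06-2X/def2-TZVP//B3LYP-D3(BJ)/def2-SVP in the gas phase. The two sides now stand at a reaction energy in electronic energy between the separate, relaxed molecules of the two sides at M06-2X/def2-TZVP//B3LYP-D3(BJ)/def2-SVP in the gas phase that comes to 0.2 kcal/mol. In electronic energy in the gas phase, the change from B3LYP-D3(BJ)/def2-SVP to M06-2X/def2-TZVP//B3LYP-D3(BJ)/def2-SVP raises the barrier, counted from the reactant at its lowest located minimum, by 4.7 kcal/mol.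

One single point remains. What do the same structures give there? The saddle point carries a barrier of 50.9 kcal/mol in electronic energy above the reactant at its lowest located minimum at ωB97X-D/def2-SVP//B3LYP-D3(BJ)/def2-SVP in the gas phase. Between the two sides stands a reaction energy in electronic energy between the separate, relaxed molecules of the two sides at ωB97X-D/def2-SVP//B3LYP-D3(BJ)/def2-SVP in the gas phase that comes to 3.8 kcal/mol. In electronic energy in the gas phase, the change from B3LYP-D3(BJ)/def2-SVP to ωB97X-D/def2-SVP//B3LYP-D3(BJ)/def2-SVP raises the barrier, counted from the reactant at its lowest located minimum, by 5.4 kcal/mol.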